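Student: How do I work out what this fragmentation costs, and what its saddle point looks like, when all I have is the drawn structures?

Here is the problem as it is set. Take the step `[H]/N=[C:2](/C(=O)N(C)C)[O:4][CH3:7]>>[O:4]=[CH2:7].[H]/N=[CH:2]/C(=O)N(C)C`, in which one molecule gives two. Energies are given in electronic energy at B3LYP-D3/TZVP in the gas phase, unless something else is named, and a barrier is counted from the reactant as the data set optimised it on its own. Bond orders and charges are ours, at B3LYP-D3(BJ)/def2-SVP on the geometries of the RGD1 data set; the energies are that set's own, at B3LYP-D3/TZVP; the set assigned the saddle point to this reaction with a trained classifier, and it reports no path followed from it at a DFT level. Wanted are the barrier and the lengths of C2-H7, C7-H7 and C2-O4 at the transition state.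

Let us read the drawing patiently. In the reactant, C2 carries an imine nitrogen, the dimethylamide group and the oxygen O4, and O4 carries the methyl carbon C7, on which H7 stands. In the products, O4 and C7 belong to formaldehyde, and C2 bears the former H7 in place of the oxygen. So C2-O4 breaks, C7-H7 breaks, C2-H7 forms, and C7-O4 rises to a double bond. The four atoms C2, O4, C7 and H7 make up a ring of four at the saddle point, and that ring is what a solver has to think about.

How high is the barrier? The forecaster reasoned that a hydrogen handed over inside so tight a ring would sit at angles unlike a straight line. It reasoned that overlap would be poor in the forming and the breaking bond alike. It also expected little help from the energy of reaction, and it thought that the imine nitrogen and the conjugated amide could ease the departure of the oxygen somewhat. The barrier was therefore expected to be costly. The calculation gives a barrier in electronic energy at B3LYP-D3/TZVP in the gas phase (above the reactant as the data set optimised it on its own) that comes to 79.5 kcal/mol. On the barrier: the blind forecast of 66.0 kcal/mol for the barrier in electronic energy at B3LYP-D3/TZVP in the gas phase (above the reactant as the data set optimised it on its own) was 13.5 kcal/mol too low. For the balance between the two sides the calculation gives a 19.0 kcal/mol reaction energy in electronic energy at B3LYP-D3/TZVP in the gas phase (between the molecules of the two sides, each as the data set optimised it on its own). The back reaction, formaldehyde and the imine joining again, has a reverse barrier of 60.5 kcal/mol in electronic energy at B3LYP-D3/TZVP in the gas phase (above the separate products, each as the data set optimised it on its own).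

Now the geometry. The forecaster thought that the cleavage of the carbon-oxygen bond and the hydrogen transfer would go hand in hand, with the cleavage somewhat in front. The carbon-oxygen bond should then be stretched but not gone. The forecaster pictured the hydrogen roughly between its two carbons, so that its old bond would be clearly elongated. At the saddle point the calculation finds lengths of 1.43 Å for C2-H7 and 1.28 Å for C7-H7 and 1.95 Å for C2-O4 at the transition state. On the carbon-oxygen distance: the forecast of 1.98 Å for C2-O4 was 0.03 Å too long, which counts as a hit. On the bond from the methyl carbon to the hydrogen: the forecast of 1.38 Å for C7-H7 was 0.10 Å too long, which counts as a hit.

How far has each bond changed in that one picture? A word on terms: by bond order is meant the Wiberg bond order in the IAO basis, by charge the IAO charge, at B3LYP-D3(BJ)/def2-SVP on the data set's geometries. On the bond to oxygen: C2-O4 has made 69% of its change in bond order at the transition state. For the two bonds to hydrogen, C7-H7 has made 43% of its change in bond order, and C2-H7 has made 34% of its change in bond order. Set against each of them in turn, at the transition state, C2-O4 is further along than C7-H7, and C2-O4 is further along than C2-H7 at the transition state. The future formaldehyde shows C7-O4 with a bond order of 1.18 at the transition state. Over the whole ring, on average the three forming and breaking bonds stand at 49% of their change in bond order, and the saddle point is central.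

The answer: a barrier of 79.5 kcal/mol in electronic energy at B3LYP-D3/TZVP in the gas phase (above the reactant as the data set optimised it on its own); C2-H7 at 1.43 Å and C7-H7 at 1.28 Å and C2-O4 at 1.95 Å at the transition state.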